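The question is which bonds change in the step `[CH:8]#[N+:9][NH-:6].C/[CH:2]=[CH:4]\C#N>>C[C@@H:2]1[NH:6][N:9]=[CH:8][C@@H:4]1C#N`, and what barrier the calculation gives for it.

Two bonds have to be made, C8-C4 and N6-C2, and no pair of atoms joined in the reactants comes apart. The step drawn here, read from left to right, is a 1,3-dipolar cycloaddition of a nitrile imine to an alkene.

The nitrile imine `[CH:8]#[N+:9][NH-:6]` is a chain of three heavy atoms: C8, N9 and N6. C8 is the terminal carbon; it bears one hydrogen and is drawn with a triple bond to N9, which carries the formal positive charge. N6 carries the formal negative charge, bears one hydrogen and is joined to N9 by a single bond. The alkene `C/[CH:2]=[CH:4]\C#N` has its double bond between C2 and C4. C2 bears a methyl group and one hydrogen, C4 bears a cyano group and one hydrogen, and the two groups stand cis as drawn. The two ends of the chain meet the two ends of the alkene: C8 bonds to C4, and N6 bonds to C2. Beyond the two new bonds, the drawn structures show two changes of order. C4-C2 drops to a single bond, and C8-N9 goes from triple to double. N9-N6 is drawn as a single bond on both sides. At the saddle point the reacting atoms C8, N9, N6, C2 and C4 form a ring of five atoms. The product `C[C@@H:2]1[NH:6][N:9]=[CH:8][C@@H:4]1C#N` has a new five-membered ring that holds both new bonds and carries no formal charge; C2 and C4 are now stereocentres, bearing the methyl group and the cyano group.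

Counted from the separated molecules: electronic energies, gas phase, geometries from B3LYP-D3(BJ)/def2-SVP throughout. -6.1 kcal/mol: by so much this step's barrier moves from B3LYP/def2-SVP, 10.1 kcal/mol, to B3LYP-D3(BJ)/def2-SVP, 4.0 kcal/mol. Its class, 173 steps computed alike, has a median of -6.6 kcal/mol for that change, with eight of ten from -7.9 kcal/mol to -5.7 kcal/mol: this step lies inside that span. A next step of this class computed alike: its barrier at B3LYP/def2-SVP plus the class's median, give or take 1.3 kcal/mol, is what to expect at B3LYP-D3(BJ)/def2-SVP: it held in eight of ten or more of these steps. On this step itself 10.1 kcal/mol with the median added gives 3.5 kcal/mol, 0.5 kcal/mol from the 4.0 kcal/mol at B3LYP-D3(BJ)/def2-SVP: within that allowance; taken as it is, the barrier at B3LYP/def2-SVP misses that at B3LYP-D3(BJ)/def2-SVP by 6.1 kcal/mol; this step is one of the 173 steps counted.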